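Here is today's step, as drawn: `Fc1cc2[c:7]([C:5](=[O:4])[O-:1])[n:3][o:6][c:2]2cc1C(F)(F)F>>[O:4]=[C:5]=[O:1].Fc1cc([C:7]#[N:3])[c:2]([O-:6])cc1C(F)(F)F`. Start with what sits where. The reactant has a five-membered ring fused to a benzene ring, and the benzene ring carries a fluorine and a trifluoromethyl group. The carboxylate group stands on C7: its carbon is C5, and O1 bears the formal negative charge. Next to C7 comes N3, and O6 links N3 to C2.

The step drawn here, read from left to right, is a Kemp decarboxylation, in which a 1,2-benzisoxazole-3-carboxylate loses carbon dioxide as the N-O bond breaks, drawn as one step.

What has to change? Two bonds break, C5-C7 and N3-O6. On the right, O1-C5 rises to a double bond, C7-N3 rises to a triple bond, and O6 bears the formal negative charge. No new connection appears between separate atoms.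

That leaves you with some open questions. What does the saddle point look like, how far has each bond come there, and how high is it?

Take the geometry. You start with C5-C7 at 1.53 Å at the reactant end of the path and N3-O6 at 1.40 Å. The optimised saddle point, with a single imaginary frequency of 413i cm-1, has 1.81 Å for C5-C7 and 2.08 Å for N3-O6 at the transition state.

How far has each bond come? The charges are IAO charges and the bond orders are of Wiberg's kind, in the IAO basis, at B3LYP-D3(BJ)/ma-def2-SVP (with p functions on hydrogen). In these terms, C5-C7 stands at 45% of its change in bond order at the transition state, and N3-O6 stands at 65% of its change in bond order. At the transition state, N3-O6 is further along than C5-C7, and the bond order of N3-O6 at the transition state, 0.38, is smaller than that of C5-C7, 0.50. Where does that place the saddle point on the path? This is a central transition state, and along the path the bonds change in one stage.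

Now follow the charge. Which atom takes it up as the ring opens? Look at O6 and compare O6 with a charge of -0.19 e at the reactant end of the path with O6 with a charge of -0.50 e at the transition state.

What about the height? For the energies, unless the sentence names something else, read every energy as electronic energy at ωB97X-D/def2-TZVP on geometries from B3LYP-D3(BJ)/ma-def2-SVP (with p functions on hydrogen) in a conductor-like polarizable continuum model of acetonitrile and every barrier as measured from the minimum at the reactant end of the path; the geometries were optimised in that medium too. The calculation finds a 27.0 kcal/mol barrier in electronic energy above the minimum at the reactant end of the path at ωB97X-D/def2-TZVP//B3LYP-D3(BJ)/ma-def2-SVP (with p functions on hydrogen) in a conductor-like polarizable continuum model of acetonitrile.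

What does the surrounding medium do to that climb? The barrier, counted from the reactant at its lowest located minimum, rises by 12.0 kcal/mol on the way from the gas phase into a conductor-like polarizable continuum model of acetonitrile, at B3LYP-D3(BJ)/ma-def2-SVP (with p functions on hydrogen), both on the geometries optimised in a conductor-like polarizable continuum model of acetonitrile, in electronic energy.

And where does the step end? It ends at a reaction energy that comes to -26.3 kcal/mol in electronic energy between the minima at the two ends of the path at ωB97X-D/def2-TZVP//B3LYP-D3(BJ)/ma-def2-SVP (with p functions on hydrogen) in a conductor-like polarizable continuum model of acetonitrile.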